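`CC(=O)N(C)[C@H:2](C)[CH2:9][O:6][C:3](C)=[O:8]>>C[C:3]([OH:8])=[O:6].CC(=O)N(C)[C:2](C)=[CH2:9]`

`C[C:3](=[O:8])[O:6][CH2:9][C@H:2](C)C(F)(F)F>>C[C:3]([OH:8])=[O:6].C[C:2](C(F)(F)F)=[CH2:9]`

As drawn, from left to right, either reaction is an ester pyrolysis (syn elimination of an acid from a carboxylic or carbonic ester).

Both reactions share one reacting core: an acetate ester of a primary alcohol, in which the methylene carbon C9 carries the ester oxygen O6 and is bonded to C2. C2 is a stereocentre that also bears H2 and a methyl group. O6 is bonded to the carbonyl carbon C3, and the carbonyl oxygen is O8. In both members, O8 takes up H2 from C2: the bond H2-O8 forms, while H2-C2 and C9-O6 break. At the transition state the reacting atoms H2, C2, C9, O6, C3 and O8 form a ring of six atoms. In the same step C2-C9 rises to a double bond, O6-C3 gains double-bond character, and C3-O8 drops to a single bond. The one group that is changed sits on C2, an atom that loses its bond to H2. The acetyl(methyl)amino member has an amide nitrogen there, carrying a methyl and an acetyl group; the trifluoromethyl member has a carbon carrying three fluorine atoms. Each member gives acetic acid, in which O8 holds the former H2, and an alkene with its double bond between C2 and the terminal carbon C9. C2 of that alkene carries its methyl group and the group that is changed.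

No structure is optimised anew for the other kind of energy: geometries and harmonic frequencies are those of B3LYP-D3(BJ)/def2-SVP; the two barriers have one kind of zero: the reactant at its lowest located minimum; the level B3LYP-D3(BJ)/def2-SVP and the gas phase hold for every barrier here; two barriers that lie 1.0 kcal/mol or less apart count as too close to call; the free energies are for 298.15 K, each molecule taken as an ideal gas at 1 atm.

The acetyl(methyl)amino member comes to a barrier of 50.5 kcal/mol in electronic energy, the trifluoromethyl member to one of 47.7 kcal/mol; the gap is 2.8 kcal/mol, and the lower barrier is the trifluoromethyl member's.

The barriers in free energy are 43.6 kcal/mol for the acetyl(methyl)amino member and 42.1 kcal/mol for the trifluoromethyl member: the trifluoromethyl member has the lower one, by 1.5 kcal/mol.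

Going from electronic energy to free energy, the barrier of the acetyl(methyl)amino member moves by -6.9 kcal/mol, that of the trifluoromethyl member by -5.6 kcal/mol: the gap (the trifluoromethyl member's barrier less the acetyl(methyl)amino member's) goes from -2.8 kcal/mol to -1.5 kcal/mol and so moves by 1.3 kcal/mol.

With 157 pairs of 169 reactions of this class counted, the median size of a barrier's move is 4.9 kcal/mol, that of a gap's move 0.4 kcal/mol; 1.1 kcal/mol or less holds for eight of ten gaps; 105 of the pairs have a gap that is called in electronic energy: in free energy the order is kept in 98 of these, turned round in none and too close to call in 7; this pair is among those counted.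

As for a further pair of this class, carry the gap over from electronic energy to free energy unchanged and allow 1.1 kcal/mol, which covers eight cases of ten; against a gap's 0.4 kcal/mol, a barrier's own median move is 4.9 kcal/mol: twice as much or more; what is counted is how the change of the kind of energy carries through a pair, not the error of the harmonic treatment.

This pair's gap moves by 1.3 kcal/mol, beyond the 1.1 kcal/mol that eight of ten keep; and the order stands: the lower barrier is the trifluoromethyl member's in electronic energy and in free energy.

How often such an estimate holds was counted on some computed cases of the class; for further cases it may hold less often.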